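How high is the barrier of this step, when one saddle point can be quoted as several numbers?

Let us take it slowly, beginning with the two molecules. In `C[C:1](F)=[CH2:6]`, C1 carries a methyl group and a fluorine, and its double bond leads to the methylene end C6. In `Clc1ccc([C:9](=[O:4])[O:10][OH:5])cc1`, O5 is the outer peroxy oxygen; it bears H5 and is joined through O10 to C9, which also carries O4 and the chlorinated benzene ring. The full step is `C[C:1](F)=[CH2:6].Clc1ccc([C:9](=[O:4])[O:10][OH:5])cc1>>C[C@:1]1(F)[CH2:6][O:5]1.Clc1ccc([C:9]([OH:4])=[O:10])cc1`. As drawn, from left to right, this step is an epoxidation of an alkene by a peracid (the Prilezhaev reaction). Reading the two sides, C6-O5, C1-O5 and H5-O4 form, while O5-H5 and O5-O10 break.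

A blind forecaster reasoned that the nucleophilicity of the alkene would govern the rate. It reasoned that the methyl group on C1 would help, but it thought the fluorine on the same carbon would pull electron density away. It expected a barrier a bit above that of a simple alkyl alkene. The forecaster reasoned that replacing the weak O5-O10 bond, the O5-H5 bond and the double bond with the three new bonds would release much energy. It expected the new ring to offset part of that gain. It thought the fluorine would weaken the new C1-O5 bond and so trim the energy released, but the premise is mistaken, since a fluorine on the same carbon strengthens a C-O bond.

Now to the numbers. Unless something else is named, barriers are counted from the separated molecules and given in electronic energy, in the gas phase, at ωB97M-V/def2-TZVP//B3LYP-D3(BJ)/def2-SVP. On this footing the calculation arrives at a 23.2 kcal/mol barrier at ωB97M-V/def2-TZVP//B3LYP-D3(BJ)/def2-SVP in the gas phase, in electronic energy, above the separated molecules. For this barrier, the blind forecast of 20.0 kcal/mol for the barrier in electronic energy above the separated molecules at ωB97M-V/def2-TZVP//B3LYP-D3(BJ)/def2-SVP in the gas phase was 3.2 kcal/mol too low.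

Now we go through the kinds of energy, one at a time. Zero-point energy brings a 22.9 kcal/mol barrier at ωB97M-V/def2-TZVP//B3LYP-D3(BJ)/def2-SVP in the gas phase, in electronic energy with zero-point energy, above the separated molecules. Enthalpy comes next, with a 22.9 kcal/mol barrier at ωB97M-V/def2-TZVP//B3LYP-D3(BJ)/def2-SVP in the gas phase, in enthalpy, above the separated molecules. Free energy then gives a 33.9 kcal/mol barrier at ωB97M-V/def2-TZVP//B3LYP-D3(BJ)/def2-SVP in the gas phase, in free energy (harmonic, 1 atm), above the separated molecules.

Grimme's treatment of low modes gives each vibration an entropy between that of a harmonic oscillator and that of a free rotor, the softer the vibration the closer to the rotor, while zero-point energy and enthalpy stay harmonic. This treatment yields a 35.4 kcal/mol barrier at ωB97M-V/def2-TZVP//B3LYP-D3(BJ)/def2-SVP in the gas phase, in free energy (low modes after Grimme, 1 atm), above the separated molecules.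

The standard state is the remaining choice. The harmonic treatment then shows a 32.0 kcal/mol barrier at ωB97M-V/def2-TZVP//B3LYP-D3(BJ)/def2-SVP in the gas phase, in free energy (harmonic, 1 M), above the separated molecules. With both choices made, the calculation has a 33.5 kcal/mol barrier at ωB97M-V/def2-TZVP//B3LYP-D3(BJ)/def2-SVP in the gas phase, in free energy (low modes after Grimme, 1 M), above the separated molecules.

Finally, consider where the step leads. The path ends with a reaction energy of -57.9 kcal/mol at ωB97M-V/def2-TZVP//B3LYP-D3(BJ)/def2-SVP in the gas phase, in electronic energy, between the minima at the two ends of the path. The geometry method has a reaction energy of -57.6 kcal/mol at B3LYP-D3(BJ)/def2-SVP in the gas phase, in electronic energy, between the minima at the two ends of the path. The calculation also places a reaction energy of -54.1 kcal/mol at ωB97M-V/def2-TZVP//B3LYP-D3(BJ)/def2-SVP in the gas phase, in electronic energy, between the separate, relaxed molecules of the two sides. The blind forecast of -50.0 kcal/mol for the reaction energy in electronic energy between the separate, relaxed molecules of the two sides at ωB97M-V/def2-TZVP//B3LYP-D3(BJ)/def2-SVP in the gas phase was 4.1 kcal/mol too high.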